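Let's begin with what the two paths share. Both start from the same two molecules, `O=[C:7]=[C:5](F)F` and `COC(OC)[C:1]#[C:9]C(F)(F)F`. Take the molecule with the oxygen: C7 is the carbonyl carbon, double-bonded to the oxygen and to C5, and C5 carries two fluorines. Now the other molecule: C1 and C9 are joined by a triple bond. C9 carries the trifluoromethyl group, and C1 carries a carbon with two methoxy groups. In the names you are about to meet, C9 is the lighter-group carbon and C1 is the heavier-group carbon.

What happens to these atoms? On each path two bonds form, and each product is a four-membered ring with a carbonyl group and a ring double bond. Where do the paths part? At the choice of partner for C7. The lighter-group carbon to carbonyl carbon path is drawn as `O=[C:7]=[C:5](F)F.COC(OC)[C:1]#[C:9]C(F)(F)F>>COC(OC)[C:1]1=[C:9](C(F)(F)F)[C:7](=O)[C:5]1(F)F`: C7-C9 and C5-C1 form, and the product is `COC(OC)C1=C(C(F)(F)F)C(=O)C1(F)F`. The heavier-group carbon to carbonyl carbon path is drawn as `O=[C:7]=[C:5](F)F.COC(OC)[C:1]#[C:9]C(F)(F)F>>COC(OC)[C:1]1=[C:9](C(F)(F)F)[C:5](F)(F)[C:7]1=O`: C7-C1 and C5-C9 form, and the product is `COC(OC)[C:1]1=[C:9](C(F)(F)F)[C:5](F)(F)[C:7]1=O`. In both products C5-C7 drops to a single bond, and C1 and C9 are joined by a double bond as drawn.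

So you have an open question: which carbon of the triple bond goes to C7, and how high is the barrier along each path? To answer it, we need to look inside each transition state, and for that you need one definition: by bond order is meant the Wiberg bond order in the IAO basis, by charge the IAO charge, at B3LYP-D3(BJ)/def2-SVP.

Take the lighter-group path. How far has each new bond come? C5-C1 stands at 9% of its change in bond order at the transition state of the lighter-group carbon to carbonyl carbon path, and C7-C9 stands at 31% of its change in bond order. Which of the two has gone further? At the transition state of the lighter-group carbon to carbonyl carbon path, C7-C9 is further along than C5-C1.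

Now the heavier-group path, with C7-C1 and C5-C9 as its new bonds. Here C5-C9 stands at 9% of its change in bond order at the transition state of the heavier-group carbon to carbonyl carbon path, and C7-C1 stands at 33% of its change in bond order. And the comparison within this path? At the transition state of the heavier-group carbon to carbonyl carbon path, C5-C9 is less advanced than C7-C1. Where do these points lie along the way from reactants to products? The transition state is early in both paths.

Time for energies, and here is the convention: unless the sentence names something else, read every energy as electronic energy at ωB97M-V/def2-TZVP on geometries from B3LYP-D3(BJ)/def2-SVP in the gas phase and every barrier as measured from the separated molecules. How high is each barrier, then? From the heavier-group carbon to carbonyl carbon path to the lighter-group carbon to carbonyl carbon path the barrier in electronic energy above the separated molecules at ωB97M-V/def2-TZVP//B3LYP-D3(BJ)/def2-SVP in the gas phase goes down by 1.7 kcal/mol, from 8.7 kcal/mol to 7.0 kcal/mol. What does that mean for the fork? The lighter-group carbon to carbonyl carbon path is favoured over the heavier-group carbon to carbonyl carbon path, of the paths computed.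

And the products at the far end of each path? The reaction energy in electronic energy between the separate, relaxed molecules of the two sides at ωB97M-V/def2-TZVP//B3LYP-D3(BJ)/def2-SVP in the gas phase on the heavier-group carbon to carbonyl carbon path, -75.6 kcal/mol, is higher than that on the lighter-group carbon to carbonyl carbon path, -77.3 kcal/mol.

What sets the two transition states apart? Go back to them and look at the charges on the carbons of the former triple bond. The calculation has -0.08 e on C9 at the transition state of the lighter-group carbon to carbonyl carbon path and 0.07 e on C1. Beside these, place 0.02 e on C1 at the transition state of the heavier-group carbon to carbonyl carbon path and -0.04 e on C9. And the two carbons of the other molecule? There, the two paths are about the same in the charge on C5 and the charge on C7, all at the transition state.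

One question remains for you to weigh: how does the gap look with the method that supplied the geometries? The barrier in electronic energy above the separated molecules at B3LYP-D3(BJ)/def2-SVP in the gas phase on the heavier-group carbon to carbonyl carbon path, 2.5 kcal/mol, is higher than that on the lighter-group carbon to carbonyl carbon path, 1.0 kcal/mol.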